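Start with the groups on the reacting atoms, read straight off the drawing: `CC(=O)[CH:7]=[N+:6]=[N-:8].C/[N:4]=[CH:9]/CCC#N>>CC(=O)[C@@H:7]1[N:6]=[N:8][N:4](C)[C@H:9]1CCC#N`. The step drawn here, read from left to right, is a 1,3-dipolar cycloaddition of a diazo compound to an imine. The diazo compound, `CC(=O)[CH:7]=[N+:6]=[N-:8]`, brings a chain of three reacting atoms: C7, N6 and N8. C7 carries one hydrogen and an acetyl group, whose carbonyl carbon is bonded straight to C7. N6 is the middle nitrogen and has the formal plus charge. N8 is the terminal nitrogen, has the formal minus charge and bears nothing else. The imine, `C/[N:4]=[CH:9]/CCC#N`, brings two reacting atoms joined by a double bond, C9-N4. N4 carries a methyl group. C9 carries one hydrogen and a chain of two methylene groups that ends in the cyano group. Neither the acetyl group nor the cyano group has a bond that changes in this step. Two bonds form. C7-C9 joins the diazo carbon to the imine carbon, and N8-N4 joins the terminal nitrogen to the imine nitrogen. C7-N6 drops to a single bond, and C9-N4 drops to a single bond. N6-N8 is drawn as a double bond on both sides of the arrow. The product has a new ring of five atoms, running C7, N6, N8, N4, C9, and no formal charges. In it C7 bears the acetyl group and one hydrogen, C9 bears the cyano-ended chain and one hydrogen, and N4 bears the methyl group. C7 and C9 are both drawn as stereocentres. Geometries from B3LYP-D3(BJ)/def2-SVP; on them electronic energies in the gas phase, barriers from the separated molecules. This step's barrier is 26.4 kcal/mol at M06-2X/def2-TZVP and 24.2 kcal/mol at ωB97M-V/def2-TZVP: it moves by -2.2 kcal/mol. Eight of ten of the 61 steps of its class computed alike show a move between -2.4 kcal/mol and -0.9 kcal/mol, with a median of -1.8 kcal/mol: this step lies inside that span. For a next step of this class computed alike: add the class's median to the barrier at M06-2X/def2-TZVP and allow for 0.9 kcal/mol: in eight of ten or more of these steps the sum lay that near the barrier at ωB97M-V/def2-TZVP. For this step the sum is 24.6 kcal/mol and the barrier at ωB97M-V/def2-TZVP 24.2 kcal/mol: 0.4 kcal/mol apart, within the allowance; taken as it is, the barrier at M06-2X/def2-TZVP misses that at ωB97M-V/def2-TZVP by 2.2 kcal/mol; this step is itself among the 61 steps counted.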